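`CC[CH:7]=[O:2].[H]/N=[CH:6]/[NH2:5]`

What sits on the reacting atoms? In propanal, C7 is the carbonyl carbon, with an ethyl group and a hydrogen on it, and O2 is its oxygen, bonded to nothing else. In formamidine, C6 carries the hydrogen H6, an imino nitrogen bearing one hydrogen, and the amino nitrogen N5, which bears two hydrogens, H5 among them: `CC[CH:7]=[O:2].[H]/N=[CH:6]/[NH2:5]>>CC[CH2:7][OH:2].N=[C:6]=[NH:5]`. Sorted by what happens to the bonds, this step stands with steps that start from two molecules, from a public data set, recomputed alike, in which likewise a carbon-hydrogen bond forms, a hydrogen-oxygen bond forms, a carbon-hydrogen bond breaks, a hydrogen-nitrogen bond breaks, a carbon-nitrogen single bond becomes a double bond and a carbon-oxygen double bond becomes a single bond. Membership goes by the changing bonds and by which of them share an atom, not by what else the molecules bear; the largest member has 9 non-hydrogen atoms.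

Which hydrogens change partners? Two hydrogens pass from formamidine to the carbonyl group of propanal. H6 passes from carbon to carbon: C6-H6 breaks and C7-H6 forms. H5 passes from nitrogen to oxygen: N5-H5 breaks and O2-H5 forms.

What happens to the bonds between the heavy atoms? N5-C6 rises to a double bond, and C7-O2 drops to a single bond. At the saddle point the reacting atoms form a ring of six atoms, running C7, H6, C6, N5, H5, O2.

What is new in the products? One is propanol, with a hydroxyl group on C7, which now carries two hydrogens. The other is carbodiimide, in which C6 bears no hydrogen and stands between two nitrogens, joined to each by a double bond.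

Both barriers are electronic energies in the gas phase, counted from the separated molecules, on geometries from B3LYP-D3(BJ)/def2-SVP. 35.2 kcal/mol at B3LYP-D3(BJ)/def2-SVP, 45.5 kcal/mol at ωB97M-V/def2-TZVP: this step's barrier moves by +10.3 kcal/mol between the two. The class's own record, 47 steps computed alike: a median move of +9.7 kcal/mol, eight of ten from +8.6 kcal/mol to +10.5 kcal/mol: this step lies inside that span. Take the barrier at B3LYP-D3(BJ)/def2-SVP of a next step computed alike and add the median of its class; the barrier at ωB97M-V/def2-TZVP should lie within 1.1 kcal/mol of that: of the steps counted, eight of ten or more bear that out. Taken as it is, this step's barrier at B3LYP-D3(BJ)/def2-SVP misses the one at ωB97M-V/def2-TZVP by 10.3 kcal/mol; once the median is added the distance is 0.6 kcal/mol (the sum: 44.9 kcal/mol): within the allowance. This step is one of the 47 steps counted.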